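For the step `C[C@@H](C1CC1)[CH:2]=[O+:6][BH-:1](C)C>>C[C@@H](C1CC1)[CH2:2][O:6][B:1](C)C`, how high is the barrier, and what does the transition state look like?

Seeing the structures, the forecaster thought that H1 would migrate from B1 to the carbonyl carbon C2 inside one molecule. On the left, B1 carries two methyl groups and H1, and it is bonded to O6. Boron has a formal negative charge there and oxygen a formal positive charge. O6 is double bonded to C2, and C2 bears a carbon with a methyl group and a cyclopropyl ring. On the right, the former H1 is bonded to C2, and no formal charge remains. The bond H1-C2 forms, B1-H1 breaks and C2-O6 drops to a single bond.

The step drawn here, read from left to right, is a hydride shift from boron to carbon in the Lewis adduct of a borane and a carbonyl compound.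

The forecaster reasoned that the two methyl groups on boron would make H1 a reasonably good hydride donor, and that coordination of O6 to boron would activate C2. It judged that the main cost would be the acute angle at which the hydride would have to bridge boron and carbon. The forecaster reasoned that the step would be strongly exergonic, so the transition state should be early. B1-H1 should then be only somewhat stretched at the transition state, and H1-C2 should still be long. The forecaster judged that the barrier would come from that bridging cost set against the favourable energy of the step and the activated carbonyl.

The calculation locates a transition state with a single imaginary frequency of 278i cm-1. Two shares describe the motion in that mode: of the stretching of the two forming and breaking bonds in the imaginary mode, H1-C2 makes up 98%, and of the stretching of the two forming and breaking bonds in the imaginary mode, B1-H1 makes up 2%.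

Take the bond to boron next. The reactant has B1-H1 measuring 1.23 Å at the reactant end of the path, and the transition state has B1-H1 measuring 1.25 Å at the transition state. The forecast of 1.35 Å for B1-H1 came out 0.10 Å too long, which counts as a hit.

On the carbon side, the product has H1-C2 measuring 1.11 Å at the product end of the path, and the transition state has H1-C2 measuring 1.95 Å at the transition state. The forecast of 1.55 Å for H1-C2 came out 0.40 Å too short.

The look of the transition state comes next. The charges are IAO charges and the bond orders are of Wiberg's kind, in the IAO basis, at B3LYP-D3(BJ)/def2-SVP. The optimised structure has a bond order of 0.09 for H1-C2 at the transition state and a bond order of 0.80 for B1-H1. Around the oxygen atom it has a bond order of 1.52 for C2-O6 and a bond order of 0.40 for B1-O6. H1-C2 has made 10% of its change in bond order, and B1-H1 has made 15% of its change in bond order. On average the two forming and breaking bonds stand at 12% of their change in bond order. The blind forecast that the transition state would be early holds: this is an early transition state. Along the path the bonds change in one stage.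

The migrating atom appears in the calculation as H1 with a charge of -0.07 e at the reactant end of the path and H1 with a charge of -0.02 e at the transition state. The receiving carbon appears as C2 with a charge of 0.30 e at the reactant end of the path and C2 with a charge of 0.31 e at the transition state. The boron atom appears as B1 with a charge of 0.08 e at the reactant end of the path and B1 with a charge of 0.16 e at the transition state.

That leaves the energy of the step. Unless something else is named, an energy here is a free energy (harmonic, 1 atm) at ωB97M-V/def2-TZVP on geometries from B3LYP-D3(BJ)/def2-SVP in the gas phase, and a barrier is counted from the minimum at the reactant end of the path. For the whole step the calculation gives a reaction energy of -43.8 kcal/mol in free energy (harmonic, 1 atm) between the minima at the two ends of the path at ωB97M-V/def2-TZVP//B3LYP-D3(BJ)/def2-SVP in the gas phase. The climb to the transition state comes out as a 10.2 kcal/mol barrier in free energy (harmonic, 1 atm) above the minimum at the reactant end of the path at ωB97M-V/def2-TZVP//B3LYP-D3(BJ)/def2-SVP in the gas phase. The blind forecast of 14.0 kcal/mol for the barrier in free energy (harmonic, 1 atm) above the minimum at the reactant end of the path at ωB97M-V/def2-TZVP//B3LYP-D3(BJ)/def2-SVP in the gas phase came out 3.8 kcal/mol too high.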